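`COC(=O)c1ccc([CH:3]=[N+:4]([O-])[O-])cc1.[CH2:5]=[O:8]`

C3 of `COC(=O)c1ccc([CH:3]=[N+:4]([O-])[O-])cc1` carries one hydrogen and the benzene ring, and it is double-bonded to N4. N4 bears two oxygens, each drawn with a negative charge, and the ring has an ester group para to C3. C5 of `[CH2:5]=[O:8]` carries two hydrogens and is double-bonded to O8. The step as drawn is `COC(=O)c1ccc([CH:3]=[N+:4]([O-])[O-])cc1.[CH2:5]=[O:8]>>COC(=O)c1ccc([C@H:3]([N+:4](=O)[O-])[CH2:5][O-:8])cc1`. C3-C5 forms, C5-O8 drops to a single bond and O8 ends with a negative charge. C3-N4 drops to a single bond, one bond from N4 to oxygen rises to a double bond, and C3 then carries a nitro group.

As drawn, from left to right, this step is an addition of a nitronate to an aldehyde, the carbon-carbon step of the Henry reaction.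

The forecaster reasoned that the negative charge on C3 was shared with the two nitro oxygens and drawn into the ring and its ester group, which would make C3 a soft, sluggish nucleophile. The forecaster judged formaldehyde to be among the most reactive carbonyl electrophiles, with C5 easy to approach. The continuum was thought to stabilise the reactant anion, and that should raise the barrier somewhat; the transition state should keep much of the charge on the nitronate fragment and should not be strongly penalised. The forecaster guessed a barrier from this balance. The forecaster reasoned that the new carbon-carbon bond would be paid for with the carbon-oxygen pi bond and with the lost delocalisation of the nitronate and its conjugation with the ring. The product would concentrate its charge on O8, and the forecaster mistakenly thought that the continuum should stabilise that charge less than the spread-out reactant anion (a continuum in fact stabilises a concentrated charge more). The step should still lie downhill in electronic energy.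

For the energies, barriers are counted from the separated molecules; unless something else is named they are given in electronic energy, in a conductor-like polarizable continuum model of dimethyl sulfoxide, at ωB97M-V/def2-TZVP//B3LYP-D3(BJ)/ma-def2-SVP (with p functions on hydrogen); the geometries were optimised in that medium too. The calculation finds a barrier of 2.7 kcal/mol in electronic energy above the separated molecules at ωB97M-V/def2-TZVP//B3LYP-D3(BJ)/ma-def2-SVP (with p functions on hydrogen) in a conductor-like polarizable continuum model of dimethyl sulfoxide. The blind forecast of 9.0 kcal/mol for the barrier in electronic energy above the separated molecules at ωB97M-V/def2-TZVP//B3LYP-D3(BJ)/ma-def2-SVP (with p functions on hydrogen) in a conductor-like polarizable continuum model of dimethyl sulfoxide lies 6.3 kcal/mol over the calculated value.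

With zero-point energy included, the saddle point stands at a barrier of 4.9 kcal/mol in electronic energy with zero-point energy above the separated molecules at ωB97M-V/def2-TZVP//B3LYP-D3(BJ)/ma-def2-SVP (with p functions on hydrogen) in a conductor-like polarizable continuum model of dimethyl sulfoxide. Enthalpy comes next, with a barrier of 4.1 kcal/mol in enthalpy above the separated molecules at ωB97M-V/def2-TZVP//B3LYP-D3(BJ)/ma-def2-SVP (with p functions on hydrogen) in a conductor-like polarizable continuum model of dimethyl sulfoxide. The harmonic free energy then gives a barrier of 15.4 kcal/mol in free energy (harmonic, 1 atm) above the separated molecules at ωB97M-V/def2-TZVP//B3LYP-D3(BJ)/ma-def2-SVP (with p functions on hydrogen) in a conductor-like polarizable continuum model of dimethyl sulfoxide.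

The treatment of low modes after Grimme places each vibration's entropy between that of a harmonic oscillator and that of a free rotor, the closer to the rotor the softer the vibration, while zero-point energy and enthalpy stay harmonic. That treatment gives a barrier of 16.0 kcal/mol in free energy (low modes after Grimme, 1 atm) above the separated molecules at ωB97M-V/def2-TZVP//B3LYP-D3(BJ)/ma-def2-SVP (with p functions on hydrogen) in a conductor-like polarizable continuum model of dimethyl sulfoxide. A change of standard state then leads to a barrier of 14.1 kcal/mol in free energy (low modes after Grimme, 1 M) above the separated molecules at ωB97M-V/def2-TZVP//B3LYP-D3(BJ)/ma-def2-SVP (with p functions on hydrogen) in a conductor-like polarizable continuum model of dimethyl sulfoxide. The harmonic counterpart in that standard state is a barrier of 13.5 kcal/mol in free energy (harmonic, 1 M) above the separated molecules at ωB97M-V/def2-TZVP//B3LYP-D3(BJ)/ma-def2-SVP (with p functions on hydrogen) in a conductor-like polarizable continuum model of dimethyl sulfoxide.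

What remains is where the step leads. The path has a reaction energy of 5.0 kcal/mol in electronic energy between the minima at the two ends of the path at B3LYP-D3(BJ)/ma-def2-SVP (with p functions on hydrogen) in a conductor-like polarizable continuum model of dimethyl sulfoxide. The path also shows a reaction energy of 2.2 kcal/mol in electronic energy between the minima at the two ends of the path at ωB97M-V/def2-TZVP//B3LYP-D3(BJ)/ma-def2-SVP (with p functions on hydrogen) in a conductor-like polarizable continuum model of dimethyl sulfoxide. The step carries a reaction energy of -1.9 kcal/mol in electronic energy between the separate, relaxed molecules of the two sides at ωB97M-V/def2-TZVP//B3LYP-D3(BJ)/ma-def2-SVP (with p functions on hydrogen) in a conductor-like polarizable continuum model of dimethyl sulfoxide. The blind forecast of -4.0 kcal/mol for the reaction energy in electronic energy between the separate, relaxed molecules of the two sides at ωB97M-V/def2-TZVP//B3LYP-D3(BJ)/ma-def2-SVP (with p functions on hydrogen) in a conductor-like polarizable continuum model of dimethyl sulfoxide lies 2.1 kcal/mol under the calculated value.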